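`C[N+:6](=[CH2:7])[CH2-:1].FC(F)(F)C[C:9]#[CH:2]>>C[N:6]1[CH2:7][CH:2]=[C:9](CC(F)(F)F)[CH2:1]1`

`C[N+:6](=[CH2:7])[CH2-:1].c1cc(C[C:9]#[CH:2])co1>>C[N:6]1[CH2:7][CH:2]=[C:9](Cc2ccoc2)[CH2:1]1`

Taken from left to right as drawn, the one reaction is a 1,3-dipolar cycloaddition of an azomethine ylide to an alkyne and so is the other.

One change between the two drawings: the trifluoromethyl member has a trifluoromethyl group where the 3-furyl member has a 3-furyl group. The left-hand side of each holds two separate molecules. One is the ylide, the same in both, with C7 double-bonded to N6, a single bond from N6 to C1, a formal plus charge on N6 and a formal minus charge on C1. The other is a terminal alkyne: C2 is the end carbon, with its hydrogen, and C9 is the inner carbon, triple-bonded to C2. The right-hand side of each holds one neutral molecule with a five-membered ring of N6, C7, C2, C9 and C1. Two bonds are new in both members: C7-C2 and C1-C9. No bond is gone outright. C7-N6 drops to a single bond, and C2-C9 drops to a double bond inside the ring. On both sides C9 bears a methylene carbon, and the group is bonded to that methylene. So the group stands one carbon away from C9, not on an atom whose bonds change but on a neighbour of one.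

In the solvent model no structure is relaxed again: reactants and products stand as optimised in the gas phase; reaction energies are ranked with their signs, the more negative being the lower, and not ranked at 1.0 kcal/mol or less apart; one definition serves both members: right-hand side less left-hand side, taken between the separate, relaxed molecules of the two sides; only the medium changes; the reaction energies stay electronic and at B3LYP-D3(BJ)/def2-SVP.

In the gas phase the reaction energy of the trifluoromethyl member is -88.5 kcal/mol and that of the 3-furyl member -87.5 kcal/mol; the two differ by 1.0 kcal/mol: too close to call.

In a conductor-like polarizable continuum model of acetonitrile, -84.8 kcal/mol is computed as the reaction energy of the trifluoromethyl member, -83.5 kcal/mol as that of the 3-furyl member; the difference comes to 1.3 kcal/mol, and the lower value belongs to the trifluoromethyl member.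

The difference, the 3-furyl member's reaction energy less the trifluoromethyl member's, is itself a reaction energy: that of a formal exchange, the 3-furyl member's reaction run forwards and the trifluoromethyl member's run backwards.

Putting the conductor-like model of acetonitrile in place of the gas phase shifts the trifluoromethyl member's reaction energy by +3.7 kcal/mol and the 3-furyl member's by +4.0 kcal/mol; the difference reads +1.0 kcal/mol in the gas phase and +1.3 kcal/mol in the conductor-like model of acetonitrile and so changes by 0.3 kcal/mol.

The count for this class covers 545 pairs built from 374 reactions: by size, reaction energies shift by 4.2 kcal/mol in the median and differences change by 0.8 kcal/mol; eight in ten differences change by no more than 1.5 kcal/mol; of 468 pairs with a lower member in the gas phase, that member is still the lower in the conductor-like model of acetonitrile in 444, the other one in none, and the call is too close in 24; this pair was itself counted.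

For a pair of the class that was not counted, the difference in the conductor-like model of acetonitrile can be put equal to the one in the gas phase, a rule that is off by 1.5 kcal/mol or less eight times out of ten; of the 468 ranked pairs the ranking survives in 444; single reaction energies are shifted at least twice as much, 4.2 kcal/mol against 0.8 kcal/mol in the median; agreement between the two settings is counted; the accuracy of the continuum model is a separate matter.

Carried over unchanged, this pair's difference would be off by 0.3 kcal/mol, within the 1.5 kcal/mol allowed; in the gas phase no lower member can be named, while in the conductor-like model of acetonitrile the trifluoromethyl member lies lower.

How often such an estimate holds was counted on some computed cases of the class; for further cases it may hold less often.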